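`C/[N:6]=[C:3](\c1ccncc1)[N-:7][N+:1]#[C:9]c1ccccc1`

A: The one bond to make is C9-N6, in `C/[N:6]=[C:3](\c1ccncc1)[N-:7][N+:1]#[C:9]c1ccccc1>>C[n:6]1[c:3](-c2ccncc2)[n:7][n:1][c:9]1-c1ccccc1`. No bond is drawn as breaking: C9-N1 is a triple bond on the left, C3-N6 a double bond and N7-C3 a single bond, and on the right each of them stands in the ring.

B: What do the atoms carry?

A: N6 bears the methyl group, C3 the pyridine ring and C9 the phenyl group. N7 has the formal negative charge and N1 the formal positive charge; the product shows neither. The product holds a five-membered ring.

A: The step drawn here, read from left to right, is a ring closure of an N-imidoyl nitrile imine to a 4H-1,2,4-triazole.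

B: How high is the climb to that ring? And which number do we mean by "the barrier": how far does it move with the kind of energy, with the level, with the medium?

A: Start with the convention: unless something else is named, an energy here is an electronic energy at ωB97M-V/def2-TZVP on geometries from B3LYP-D3(BJ)/def2-SVP in the gas phase and a barrier is counted from the reactant at its lowest located minimum. Closing C9-N6 then costs a 4.0 kcal/mol barrier at ωB97M-V/def2-TZVP//B3LYP-D3(BJ)/def2-SVP in the gas phase, in electronic energy, above the reactant at its lowest located minimum.

B: Add the vibrations piece by piece. Zero-point energy?

A: The step then shows a 3.6 kcal/mol barrier at ωB97M-V/def2-TZVP//B3LYP-D3(BJ)/def2-SVP in the gas phase, in electronic energy with zero-point energy, above the reactant at its lowest located minimum.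

B: Enthalpy?

A: Here the step has a 3.1 kcal/mol barrier at ωB97M-V/def2-TZVP//B3LYP-D3(BJ)/def2-SVP in the gas phase, in enthalpy, above the reactant at its lowest located minimum.

B: And free energy?

A: The free energy of activation is the difference in Gibbs free energy between the transition state and the reactant, the quantity that enters the rate constant. The calculation puts the step at a 4.9 kcal/mol barrier at ωB97M-V/def2-TZVP//B3LYP-D3(BJ)/def2-SVP in the gas phase, in free energy (harmonic, 1 atm), above the reactant at its lowest located minimum.

B: What of the low modes?

A: With their treatment the step carries a 4.4 kcal/mol barrier at ωB97M-V/def2-TZVP//B3LYP-D3(BJ)/def2-SVP in the gas phase, in free energy (low modes after Grimme, 1 atm), above the reactant at its lowest located minimum.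

B: And the other standard state, for each of those two?

A: The pair reads a 4.9 kcal/mol barrier at ωB97M-V/def2-TZVP//B3LYP-D3(BJ)/def2-SVP in the gas phase, in free energy (harmonic, 1 M), above the reactant at its lowest located minimum and a 4.4 kcal/mol barrier at ωB97M-V/def2-TZVP//B3LYP-D3(BJ)/def2-SVP in the gas phase, in free energy (low modes after Grimme, 1 M), above the reactant at its lowest located minimum.

B: Now other functionals on those structures.

A: Keeping the structures of the saddle point and of the minima on both sides as B3LYP-D3(BJ)/def2-SVP gave them, the barrier in electronic energy above the reactant at its lowest located minimum in the gas phase is 4.5 kcal/mol at B3LYP-D3(BJ)/def2-SVP, 5.2 kcal/mol at B3LYP/6-31G(d), 5.2 kcal/mol at M06-2X/6-31G(d), 4.8 kcal/mol at PBE0-D3(BJ)/def2-SVP and 4.0 kcal/mol at ωB97M-V/def2-TZVP.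

B: How does each compare with the level that made the geometries?

A: With B3LYP-D3(BJ)/def2-SVP as the reference, B3LYP/6-31G(d)//B3LYP-D3(BJ)/def2-SVP moves the barrier, counted from the reactant at its lowest located minimum, by no more than 0.7 kcal/mol, in electronic energy in the gas phase: the two values count as about the same. With B3LYP-D3(BJ)/def2-SVP as the reference, M06-2X/6-31G(d)//B3LYP-D3(BJ)/def2-SVP moves the barrier, counted from the reactant at its lowest located minimum, by no more than 0.7 kcal/mol, in electronic energy in the gas phase: the two values count as about the same. With B3LYP-D3(BJ)/def2-SVP as the reference, PBE0-D3(BJ)/def2-SVP//B3LYP-D3(BJ)/def2-SVP moves the barrier, counted from the reactant at its lowest located minimum, by no more than 0.3 kcal/mol, in electronic energy in the gas phase: the two values count as about the same.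

B: Last, the surroundings. There are two solvents and two continuum models for each; what happens to the climb in the first solvent?

A: The barrier, counted from the reactant at its lowest located minimum, moves by 0.4 kcal/mol on the way from the gas phase into a conductor-like polarizable continuum model of acetonitrile, at B3LYP-D3(BJ)/def2-SVP, in electronic energy: the two values count as about the same. The barrier, counted from the reactant at its lowest located minimum, moves by 0.6 kcal/mol on the way from the gas phase into the SMD (solvation model based on density) continuum model of acetonitrile, at B3LYP-D3(BJ)/def2-SVP, in electronic energy: the two values count as about the same.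

B: And in the second solvent?

A: The barrier, counted from the reactant at its lowest located minimum, moves by 0.3 kcal/mol on the way from the gas phase into a conductor-like polarizable continuum model of toluene, at B3LYP-D3(BJ)/def2-SVP, in electronic energy: the two values count as about the same. The barrier, counted from the reactant at its lowest located minimum, moves by 0.5 kcal/mol on the way from the gas phase into the SMD (solvation model based on density) continuum model of toluene, at B3LYP-D3(BJ)/def2-SVP, in electronic energy: the two values count as about the same.

B: Where does the step lead, once the ring stands?

A: The closure has a -56.1 kcal/mol reaction energy at B3LYP-D3(BJ)/def2-SVP in the gas phase, in electronic energy, between the minima at the two ends of the path. The step ends with a -63.5 kcal/mol reaction energy at ωB97M-V/def2-TZVP//B3LYP-D3(BJ)/def2-SVP in the gas phase, in electronic energy, between the minima at the two ends of the path.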